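`N#Cc1ccc([C@H:9]2[CH2:7][CH:1]=[N:2]2)cc1`

A: Start with C9 in `N#Cc1ccc([C@H:9]2[CH2:7][CH:1]=[N:2]2)cc1`. It carries one hydrogen and a phenyl ring, and that phenyl ring bears a cyano group at the para position. C9 sits in a four-membered ring, bonded to the nitrogen N2 and to the methylene carbon C7. C1 closes the ring between C7 and N2, holds one hydrogen and is doubly bonded to N2, which carries no group.

B: So the aryl group stands on a carbon next to nitrogen, and C7 has only hydrogens on it. What is the step as drawn?

A: Here it is: `N#Cc1ccc([C@H:9]2[CH2:7][CH:1]=[N:2]2)cc1>>N#Cc1ccc(/[CH:9]=[N:2]/[CH:1]=[CH2:7])cc1`

B: Which bonds change?

A: C7-C9 breaks, and the ring is gone. C7-C1 rises to a double bond, N2-C9 rises to a double bond, and C1-N2 drops to a single bond. The product is an open chain with the aryl group at one end and a methylene end at the other.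

A: The step drawn here, read from left to right, is a four-electron ring opening of a 1-azetine.

B: Then the open questions. How high is the barrier at the level of the geometries? What do the other levels give on those geometries? How far does each one stand from the geometry's own level?

A: The saddle point and the minima on both sides were optimised at B3LYP-D3(BJ)/def2-SVP, and every other level is a single point on those geometries. The level is B3LYP-D3(BJ)/def2-SVP in the gas phase and the energies are given in electronic energy, unless something else is named; a barrier is counted from the reactant at its lowest located minimum. The calculation starts from a barrier in electronic energy above the reactant at its lowest located minimum at B3LYP-D3(BJ)/def2-SVP in the gas phase that comes to 26.4 kcal/mol.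

B: And the single points?

A: One of them yields a barrier in electronic energy above the reactant at its lowest located minimum at B3LYP/def2-SVP//B3LYP-D3(BJ)/def2-SVP in the gas phase that comes to 26.2 kcal/mol. Next comes a barrier in electronic energy above the reactant at its lowest located minimum at PBE0-D3(BJ)/def2-SVP//B3LYP-D3(BJ)/def2-SVP in the gas phase that comes to 29.7 kcal/mol. The remaining one brings a barrier in electronic energy above the reactant at its lowest located minimum at M06-2X/6-31G(d)//B3LYP-D3(BJ)/def2-SVP in the gas phase that comes to 31.3 kcal/mol.

B: What about the two ends of the step?

A: The geometry's own level has a reaction energy of -15.2 kcal/mol in electronic energy between the separate, relaxed molecules of the two sides at B3LYP-D3(BJ)/def2-SVP in the gas phase. Its single-point partner has a reaction energy of -16.4 kcal/mol in electronic energy between the separate, relaxed molecules of the two sides at B3LYP/def2-SVP//B3LYP-D3(BJ)/def2-SVP in the gas phase. Then there is a reaction energy of -9.4 kcal/mol in electronic energy between the separate, relaxed molecules of the two sides at PBE0-D3(BJ)/def2-SVP//B3LYP-D3(BJ)/def2-SVP in the gas phase. The last entry is a reaction energy of -9.0 kcal/mol in electronic energy between the separate, relaxed molecules of the two sides at M06-2X/6-31G(d)//B3LYP-D3(BJ)/def2-SVP in the gas phase.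

B: Now the barrier shifts, in the same order of levels. What does the dispersion term do?

A: At B3LYP-D3(BJ)/def2-SVP, in electronic energy, the D3(BJ) dispersion term moves the barrier, counted from the reactant at its lowest located minimum, by 0.3 kcal/mol, which counts as about the same.

B: And the next level?

A: Going from B3LYP-D3(BJ)/def2-SVP to PBE0-D3(BJ)/def2-SVP//B3LYP-D3(BJ)/def2-SVP, in electronic energy in the gas phase, raises the barrier, counted from the reactant at its lowest located minimum, by 3.2 kcal/mol.

B: The last one?

A: Going from B3LYP-D3(BJ)/def2-SVP to M06-2X/6-31G(d)//B3LYP-D3(BJ)/def2-SVP, in electronic energy in the gas phase, raises the barrier, counted from the reactant at its lowest located minimum, by 4.9 kcal/mol.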